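`C[S@:9](=[O:1])[CH2:7]/[CH:3]=[CH:8]/c1cccnc1`

Five atoms, S9, O1, C8, C3 and C7, make up the ring in which the bonds change at the saddle point of the step `C[S@:9](=[O:1])[CH2:7]/[CH:3]=[CH:8]/c1cccnc1>>C[S:9][O:1][C@H:8](c1cccnc1)[CH:3]=[CH2:7]`. As drawn, from left to right, this step is a [2,3]-sigmatropic rearrangement of an allylic sulfoxide or selenoxide (the Mislow-Evans type).

The reactant is a neutral, open-chain sulfoxide. Its sulfur atom S9 is a stereocentre as drawn and carries three groups: a methyl group, the oxygen O1 through a double bond, and the methylene carbon C7. C7 bears two hydrogens and is joined by a single bond to C3. C3 is joined in turn to C8 by a double bond, drawn with trans geometry, so that C7 and the pyridine ring stand on opposite sides of it. C3 and C8 each bear one hydrogen. The pyridine ring on C8 has six ring atoms, with one ring carbon between the point of attachment and the ring nitrogen. The methyl group on S9 and the pyridine ring are bystanders: no bond to either is among those that change.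

Oxygen O1 is the atom that changes partners on the carbon side. C8-O1 forms, joining the oxygen to the alkene carbon that bears the pyridine ring. C7-S9 breaks, which detaches the methylene carbon from sulfur. C3-C7 rises to a double bond, C8-C3 drops to a single bond, and S9-O1 drops to a single bond.

New in the product `[CH2:7]=[CH:3][C@H:8]([O:1][S:9]C)c1cccnc1` is a terminal vinyl group, with C7 as its methylene end, and a carbon-oxygen-sulfur link. C8 now bears O1, the pyridine ring, the vinyl group and one hydrogen, and it is the stereocentre as drawn. S9 now bears the methyl group and O1 alone.

Counted from the reactant at its lowest located minimum; in this class one molecule passes through the saddle point; all at B3LYP-D3(BJ)/def2-SVP in the gas phase, the geometries and harmonic frequencies too. Added here is the change in zero-point energy, the energy that a molecule's vibrations keep even at absolute zero. A correction of -0.9 kcal/mol leads from 12.4 kcal/mol in electronic energy to 11.5 kcal/mol with zero-point energy. Four in five of 114 counted reactions of the class show a correction from -1.0 kcal/mol to -0.5 kcal/mol, median -0.7 kcal/mol. Taking 0.7 kcal/mol off the electronic barrier of each of these reactions gave the one with zero-point energy to within 0.3 kcal/mol in at least four cases in five: the margin to keep. Here: 11.7 kcal/mol with the median correction, 11.5 kcal/mol by the calculation: 0.2 kcal/mol apart, inside the margin. On the same geometries the more reliable ωB97M-V/def2-TZVP gives this step an electronic barrier of 26.0 kcal/mol.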